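`CC(C)C[C:8]([C:1]1=[C:2]([CH3:9])CCC1)=[O:4]>>CC(C)C/[C:8](=[C:1]1\CCC[C:2]1=[CH2:9])[OH:4]`

`Fc1cccc([C:8]([C:1]2=[C:2]([CH3:9])CCC2)=[O:4])c1>>Fc1cccc(/[C:8](=[C:1]2\CCC[C:2]2=[CH2:9])[OH:4])c1`

As drawn, from left to right, either reaction is a [1,5] sigmatropic shift of hydrogen from a methyl group, cis to the carbonyl group, to the oxygen of an enone or enal, giving a dienol.

The one change between the two structures is the group on C8: the isobutyl member carries an isobutyl group there, joined through its methylene carbon, and the 3-fluorophenyl member carries a phenyl ring with fluorine meta to the point of attachment. The rest of the two reactants is drawn alike. Each reactant contains a five-membered carbocycle with one double bond in the ring. The two alkene carbons of that ring are C1 and C2. C1 bears the carbonyl carbon C8, whose oxygen is O4, and C2 bears the methyl carbon C9, which holds the migrating hydrogen H9. The reacting chain runs C9, C2, C1, C8, O4. In both members, the H9-O4 bond forms and the H9-C9 bond breaks. Along the chain, C9-C2 rises to a double bond, C1-C8 rises to a double bond, C2-C1 drops to a single bond and C8-O4 drops to a single bond. The changed group sits on C8, next to O4, the atom that takes up H9. C8 keeps its bond to that group throughout. In each product, O4 is a hydroxyl oxygen on C8, C8 is doubly bonded to the ring carbon C1, and C2 carries C9 as an exocyclic methylene end.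

The geometries come from B3LYP-D3(BJ)/def2-SVP for both kinds of energy, the harmonic frequencies from the same level; a barrier means, for both members, the height above the reactant at its lowest located minimum; the barriers are given at B3LYP-D3(BJ)/def2-SVP, in the gas phase, all of them; a gap is called only where it is larger than 1.0 kcal/mol; the free energies are for 298.15 K, each molecule taken as an ideal gas at 1 atm.

In electronic energy, the isobutyl member has a barrier of 30.0 kcal/mol and the 3-fluorophenyl member one of 28.1 kcal/mol, a gap of 1.9 kcal/mol with the 3-fluorophenyl member as the lower.

The isobutyl member's barrier stands at 28.4 kcal/mol and the 3-fluorophenyl member's at 26.3 kcal/mol in free energy: the two lie 2.1 kcal/mol apart, and the 3-fluorophenyl member has the lower barrier.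

The change from electronic energy to free energy moves the isobutyl member's barrier by -1.6 kcal/mol and the 3-fluorophenyl member's by -1.8 kcal/mol; with its sign, as the 3-fluorophenyl member's barrier less the isobutyl member's, the gap reads -1.9 kcal/mol and then -2.1 kcal/mol: a move of 0.2 kcal/mol.

With 148 pairs of 120 reactions of this class counted, a gap moves by 0.2 kcal/mol in the median where a barrier moves by 1.6 kcal/mol (sizes alone), and by 0.4 kcal/mol or less in eight pairs of ten; where the gap is called in electronic energy, in 54 pairs, the order holds in free energy in 45, turns in none and is too close to call in 9; this pair is among those counted.

With a further pair of the class in view, carry the gap over from electronic energy to free energy unchanged and allow 0.4 kcal/mol, which covers eight cases of ten; a barrier by itself moves by 1.6 kcal/mol in the median, at least twice as far as a gap (0.2 kcal/mol); these numbers leave aside how near the harmonic treatment comes to the truth.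

Here the gap moves by 0.2 kcal/mol, which is within the allowance of 0.4 kcal/mol; and the order stands: the lower barrier is the 3-fluorophenyl member's in electronic energy and in free energy.

How often such an estimate holds was counted on some computed cases of the class; for further cases it may hold less often.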